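Take nothing on trust, the drawing included. At the reactant end of the path lies `C1=NC[C@@H]1C1CCC1`, with every bond of its ring in place. The reaction as drawn, with labels on the reacting atoms, is `C1CC([C@@H:9]2[CH:2]=[N:4][CH2:7]2)C1>>C1CC(/[CH:9]=[CH:2]/[N:4]=[CH2:7])C1`. The step drawn here, read from left to right, is a four-electron ring opening of a 1-azetine.

Read the left side atom by atom. C9, C2, N4 and C7 make up a four-membered ring. C2 carries the double bond to N4; N4 is joined to C7 by a single bond, C7 to C9 by a single bond, and C9 to C2 by a single bond. C9 is the stereocentre of the ring, and it also bears the cyclobutyl group, a ring of four carbons that appears on both sides of the arrow. Now the right side, `[CH2:7]=[N:4]/[CH:2]=[CH:9]/C1CCC1`. Here an open chain runs from C9 through C2 and N4 to C7, with a methylene end at C7. Check the changes against the two drawings. C9-C7 breaks, and it is the one bond that breaks. C9-C2 rises to a double bond. N4-C7 rises to a double bond. C2-N4 drops to a single bond.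

Those four changes are all that the drawings offer. The heights and the places on the path belong to the calculation, and two conventions come ahead of them. What follows is electronic energy at B3LYP-D3(BJ)/def2-SVP in the gas phase wherever nothing else is named, with each barrier counted from the minimum at the reactant end of the path. Bond orders are Wiberg bond orders in the IAO basis.

Where along the way does the transition state lie? The transition state comes at 43% of the stretch of the path in which the bonds change. Does that place hold up when the bonds themselves are the yardstick? Judged by how far the bond changes have come, the transition state is central. And the one breaking bond, C9-C7: where has it gone through the middle of its change? C9-C7 is half changed at 48% of the stretch of the path in which the bonds change.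

How high is the transition state above the reactant, and what does a second method say of the same geometry? The calculation gives a 32.2 kcal/mol barrier in electronic energy above the minimum at the reactant end of the path at B3LYP-D3(BJ)/def2-SVP in the gas phase. Beside it stands a 35.2 kcal/mol barrier in electronic energy above the minimum at the reactant end of the path at ωB97M-V/def2-TZVP//B3LYP-D3(BJ)/def2-SVP in the gas phase.

Now press on C9-C7 once the transition state is passed: how much of that bond remains? 52% into the stretch of the path in which the bonds change, the electronic energy at B3LYP-D3(BJ)/def2-SVP in the gas phase stands at 31.1 kcal/mol above the minimum at the reactant end of the path; C9-C7 is 2.17 Å long (bond order 0.47). Further along, does C9-C7 survive at all? 99% into that stretch the energy stands at 9.4 kcal/mol; C9-C7 is 2.52 Å long (bond order 0.12). At 99% of that stretch the path is not yet at its end: the energy there lies 17.1 kcal/mol above the minimum at the product end of the path. For the step as drawn, the calculation reports a reaction energy of -7.7 kcal/mol in electronic energy between the minima at the two ends of the path at B3LYP-D3(BJ)/def2-SVP in the gas phase.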